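On seeing `[NH2+:7]([C@]([O-:1])(Oc1ccccc1)OC(C)(C)C)[C@H]1CN(CCCOC)S(=O)(c2sc(S(N)(=O)=O)cc12)=O.c1c[nH:5][c:3](cc1)=[O:2]>>c1(S(N)(=O)=O)sc2S(=O)(N(C[C@@H](c2c1)[NH:7][C@]([OH:1])(Oc1ccccc1)OC(C)(C)C)CCCOC)=O.[n:5]1cccc[c:3]1[OH:2]`, the forecaster thought of the pyridone as a shuttle working at both ends. The change drawn is a proton relay through 2-pyridone which converts a zwitterionic tetrahedral adduct into the neutral form. What the structures show: in the substrate, N7 bears H7 and a formal positive charge, and O1 bears a formal negative charge. Both sit on one carbon, which also holds a phenoxy oxygen and a tert-butoxy oxygen. The pyridone has H5 on N5 and O2 on C3. In the products, O1 bears the former H5 and O2 bears the former H7 on the hydroxypyridine.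

The forecaster pictured N5 handing H5 to O1 while O2 took H7 from N7. It reasoned that charges separated on atoms bonded to the same carbon would be very costly in the gas phase. The alkoxide should be a strong base, and the ammonium should be unusually acidic. The forecaster judged the pyridone a good partner because the exchange would keep its ring nearly charge-neutral. It expected most of the barrier to come from reorganising the partners, with no real bond-breaking penalty.

The forecaster also expected the two transfers to be asynchronous. It reasoned that the naked alkoxide would be the strongest driving force, so H5 should move first and O1-H5 should be short at the saddle point. H7 should come second because O2 would become strongly basic only once N5 had lost its proton. The bond between H7 and O2 should therefore be long at the saddle point.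

Now the calculation. The energies and structures rest on a neural network potential named OrbMol v2. The zero is the minimum at the start of the path, with gas-phase electronic energy; at the reactant end the molecules form a single complex.

The step carries a 5.2 kcal/mol barrier, and the blind forecast of 3.0 kcal/mol for the barrier proved 2.2 kcal/mol too low. The barrier counts from a single conformer and arrangement of the partners, and a lower one may exist.

Next, the bonds, one proton at a time. GFN2-xTB provided the bond orders, of Wiberg's kind.

Take H5 to begin with: N5-H5 breaks and O1-H5 forms. The calculation finds N5-H5 of length 1.05 Å in the path's first minimum and N5-H5 at 1.35 Å at the saddle point. Its partner bond shows O1-H5 at 0.99 Å at the end of the path and O1-H5 at 1.14 Å at the saddle. The forecast of 1.15 Å for O1-H5 came out 0.01 Å too long. Around H5, the computed structure has O1-H5 with a bond order of 0.50 and N5-H5 with a bond order of 0.36.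

Now H7: N7-H7 breaks and H7-O2 forms. Around this proton the calculation shows H7-O2 with a bond order of 0.17 and N7-H7 with a bond order of 0.71. The pyridone contributes O2-C3 with a bond order of 1.38. In lengths, the donor side shows N7-H7 at 1.04 Å at the reactant end and N7-H7 at 1.09 Å in the transition state. Setting the two breaking bonds side by side, N7-H7 at the saddle point, 1.09 Å, is shorter than N5-H5, 1.35 Å. On the receiving side stand H7-O2 at 1.00 Å at the product end of the path and H7-O2 at 1.53 Å at the transition state. The guess of 1.35 Å for H7-O2 proved 0.18 Å too short. The potential mimics ωB97M-V with def2-TZVPD. To agree with DFT on similar steps, the energy of the saddle point was lowered by three tenths of a kcal/mol. Zero-point energy is missing from the electronic energies, while a hydrogen moves in this step. A hydrogen bond that is not drawn joins a hydrogen on nitrogen of the substrate to a bridging oxygen of the substrate at all three points.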